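`C=CC[N+:3](=[CH2:8])[O-:7].CN(C)C(=O)[C:4]#[CH:2]`

Let us start with what the drawing gives us. N3 carries an allyl group and a formal positive charge; it is double-bonded to the methylene end C8 and single-bonded to O7, which carries a formal negative charge. In the other molecule, the dimethylamide group sits on C4 of the triple bond, and C2 at the far end carries a hydrogen.

Read from left to right, the step is `C=CC[N+:3](=[CH2:8])[O-:7].CN(C)C(=O)[C:4]#[CH:2]>>C=CC[N:3]1[CH2:8][C:4](C(=O)N(C)C)=[CH:2][O:7]1`.

The step drawn here, read from left to right, is a 1,3-dipolar cycloaddition of a nitrone to an alkyne.

Two bonds form, C8-C4 and O7-C2. C8-N3 drops to a single bond, and the C2-C4 triple bond drops to a double bond. The product as drawn has a five-membered ring of N3, C8, C4, C2 and O7.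

The saddle point, where the reacting atoms form a ring of five atoms, and the minima on both sides were optimised at B3LYP-D3(BJ)/def2-SVP; every other level here is a single point on those geometries. How high is the barrier at each level? How far does the number differ from one level to the next?

Unless something else is named, barriers are counted from the separated molecules and given in electronic energy, in the gas phase, at B3LYP-D3(BJ)/def2-SVP.

We take the shifts first, one functional after another, and within each one basis set after another. Going from B3LYP-D3(BJ)/def2-SVP to B3LYP/6-31G(d)//B3LYP-D3(BJ)/def2-SVP, in electronic energy in the gas phase, raises the barrier, counted from the separated molecules, by 7.8 kcal/mol. Next on the board, going from B3LYP-D3(BJ)/def2-SVP to B3LYP-D3(BJ)/6-31G(d)//B3LYP-D3(BJ)/def2-SVP, in electronic energy in the gas phase, moves the barrier, counted from the separated molecules, by 0.4 kcal/mol: the two values count as about the same. One line down, going from B3LYP-D3(BJ)/def2-SVP to B3LYP-D3(BJ)/def2-TZVP//B3LYP-D3(BJ)/def2-SVP, in electronic energy in the gas phase, raises the barrier, counted from the separated molecules, by 5.3 kcal/mol. We change functional for the last two lines. On the first of them, going from B3LYP-D3(BJ)/def2-SVP to ωB97X-D/def2-SVP//B3LYP-D3(BJ)/def2-SVP, in electronic energy in the gas phase, raises the barrier, counted from the separated molecules, by 2.4 kcal/mol. And on the last, going from B3LYP-D3(BJ)/def2-SVP to ωB97X-D/def2-TZVP//B3LYP-D3(BJ)/def2-SVP, in electronic energy in the gas phase, raises the barrier, counted from the separated molecules, by 7.5 kcal/mol.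

Now the barriers themselves, in the same order. At the geometry's own level the calculation arrives at a 2.1 kcal/mol barrier at B3LYP-D3(BJ)/def2-SVP in the gas phase, in electronic energy, above the separated molecules. Next in the column stands a 9.9 kcal/mol barrier at B3LYP/6-31G(d)//B3LYP-D3(BJ)/def2-SVP in the gas phase, in electronic energy, above the separated molecules. For the following level we write two numbers, each from its own starting point. Here the computed values are a 1.7 kcal/mol barrier at B3LYP-D3(BJ)/6-31G(d)//B3LYP-D3(BJ)/def2-SVP in the gas phase, in electronic energy, above the separated molecules and an 11.1 kcal/mol barrier at B3LYP-D3(BJ)/6-31G(d)//B3LYP-D3(BJ)/def2-SVP in the gas phase, in electronic energy, above the complex of the two partners. One caution: in a basis of this size each partner borrows the other's basis functions once the two are close, which lowers the complex and the transition state by a few kcal/mol against the separated molecules (basis-set superposition). Back to the column and its remaining lines. The next entry is a 7.4 kcal/mol barrier at B3LYP-D3(BJ)/def2-TZVP//B3LYP-D3(BJ)/def2-SVP in the gas phase, in electronic energy, above the separated molecules. With the change of functional we write down a 4.5 kcal/mol barrier at ωB97X-D/def2-SVP//B3LYP-D3(BJ)/def2-SVP in the gas phase, in electronic energy, above the separated molecules. The column ends with a 9.6 kcal/mol barrier at ωB97X-D/def2-TZVP//B3LYP-D3(BJ)/def2-SVP in the gas phase, in electronic energy, above the separated molecules.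

What about the two sides of the step? At the geometry's own level we have a -54.0 kcal/mol reaction energy at B3LYP-D3(BJ)/def2-SVP in the gas phase, in electronic energy, between the separate, relaxed molecules of the two sides. In the order from before, the list continues with a -48.0 kcal/mol reaction energy at B3LYP/6-31G(d)//B3LYP-D3(BJ)/def2-SVP in the gas phase, in electronic energy, between the separate, relaxed molecules of the two sides and a -56.0 kcal/mol reaction energy at B3LYP-D3(BJ)/6-31G(d)//B3LYP-D3(BJ)/def2-SVP in the gas phase, in electronic energy, between the separate, relaxed molecules of the two sides. Next come a -46.0 kcal/mol reaction energy at B3LYP-D3(BJ)/def2-TZVP//B3LYP-D3(BJ)/def2-SVP in the gas phase, in electronic energy, between the separate, relaxed molecules of the two sides and a -59.2 kcal/mol reaction energy at ωB97X-D/def2-SVP//B3LYP-D3(BJ)/def2-SVP in the gas phase, in electronic energy, between the separate, relaxed molecules of the two sides. The list ends with a -51.7 kcal/mol reaction energy at ωB97X-D/def2-TZVP//B3LYP-D3(BJ)/def2-SVP in the gas phase, in electronic energy, between the separate, relaxed molecules of the two sides.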